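`c1c(ccc(-n2c3[c:7]([c:1](-[c:2]4[c:5]([CH3:4])ncn[cH:3]4)[cH:10]cn3)[cH:6]n2)c1)F`

The pyrimidine ring with its methyl group is the part that moves, hinged at C2-C1: `c1c(ccc(-n2c3[c:7]([c:1](-[c:2]4[c:5]([CH3:4])ncn[cH:3]4)[cH:10]cn3)[cH:6]n2)c1)F`. C1 sits on the six-membered half of the fused core, a pyridine ring sharing an edge with a five-membered ring whose nitrogen carries the fluorophenyl group. The step is the passage of two linked aromatic rings through a common plane. Of the four atoms beside the axis, C3 bears a hydrogen, C5 bears a methyl group, C10 bears a hydrogen and C7 belongs to a fused ring. In the flat form C5 lines up with C10, and C3 with C7. The source of coordinates and energies is OrbMol v2, a neural network potential.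

The forecaster saw only the drawing and the motion, and began by setting the methyl group and H3 on one ring against H10 and the ring-fusion atom C7 on the other. It reasoned that the rings started well out of plane, with the methyl group doing most of the work and H6 on the five-membered ring adding a little. That extra push was judged weak, because the five-membered ring splays H6 outward. The flat form on this path seemed the kinder of the two, as the methyl group passed the small H10 instead of the fused-ring side. Even so, it carried two contacts at once, methyl against H10 and H3 against the region of H6 and C7. The forecaster let methyl rotation and in-plane bending of the outer bonds relieve part of the first, while the splay and the slightly polarised hydrogen beside nitrogen softened the second. Conjugation regained in the flat form was allowed only a token offset, both rings being electron-poor, and the fluorophenyl group was left as a bystander.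

Before the turn the twist about C2-C1 is about 55°, at the transition state 0°, after the turn about 55°. For the twist at the start the guess stood at 66°, about 11° too wide. At the saddle point, where C5 meets C10, H4···H10 is down to 1.98 Å. Where C3 passes C7, the nearest approach is H3···H6 at 1.77 Å. The potential was trained to match ωB97M-V with def2-TZVPD. C2-C1 is 1.48 Å before the turn, 1.50 Å at the saddle point and 1.48 Å after the turn. Barriers start from the starting form, as gas-phase electronic energy, unless noted. The turn passes through a saddle point 8.9 kcal/mol above the start in electronic energy. The path was traced from one initial conformer. On the barrier in electronic energy the forecaster said 10.0 kcal/mol, which is 1.1 kcal/mol too high. The same passage costs a barrier of 10.5 kcal/mol in free energy at 298 K, Grimme's treatment of low modes. The end lies at 0.0 kcal/mol in electronic energy against the start, which counts as level. Only this passage was computed, not the one that brings C5 past C7.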